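`O=[C:1]1[C@@H]2C[CH2:4][N:7]2[CH2:3]1`

Which bonds have to be made and broken between C1, H4, C3 and C4 in `O=[C:1]1[C@@H]2C[CH2:4][N:7]2[CH2:3]1>>O=[CH:1][C@@H]1C[CH:4]=[N+:7]1[CH2-:3]`? The steps of one class all share one pattern of changing bonds between the same elements; in this step a carbon-hydrogen bond forms, a carbon-carbon bond breaks, a carbon-hydrogen bond breaks and a carbon-nitrogen single bond becomes a double bond; the members are steps that start from one molecule, taken from two public data sets and computed anew. Membership goes by the changing bonds and by which of them share an atom, not by what else the molecule bears; the largest member has 10 non-hydrogen atoms.

What are you looking at on the left? It is a neutral bicyclic ketone: two four-membered rings share the bond between N7 and a ring carbon that bears one hydrogen. One ring holds C1 and C3, the other holds C4 and a further methylene group. C1 is the carbonyl carbon, joined to C3 and to the shared ring carbon. C3 is a methylene group between C1 and N7. C4 is a methylene group too, and one of its two hydrogens is H4.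

What happens at these atoms? C1-C3 breaks, which opens the ring that holds the carbonyl group. C4-H4 breaks, C1-H4 forms, and N7-C4 rises to a double bond. At the saddle point the reacting atoms C1, H4, C4, N7 and C3 form a ring of five atoms.

And what do you find on the right? C1 is now the carbon of a formyl group, bearing its oxygen and the former H4, and it sits on the ring carbon next to N7. N7 carries a formal positive charge. C3 is a terminal methylene carbon on N7 with a formal negative charge, and C4 now bears one hydrogen.

One level throughout, B3LYP-D3(BJ)/def2-SVP, geometries and harmonic frequencies included; 298.15 K, an ideal gas at 1 atm; in this class one molecule passes through the saddle point; each barrier is taken from the minimum at the reactant end of the path. Three terms lead from the electronic barrier to the free energy of activation: zero-point energy, thermal enthalpy, and minus the temperature times the entropy, each as a change. For this step the calculation gives 56.5 kcal/mol in electronic energy and 54.3 kcal/mol in free energy: its correction is -2.2 kcal/mol. -6.3 kcal/mol is the median correction over 69 of the class's steps, and -7.3 kcal/mol to -4.1 kcal/mol holds four in five of them; the step told here lies over that range. On a further step of the class take 6.3 kcal/mol off the electronic barrier and keep a margin of 2.2 kcal/mol: that held in at least four of five counted steps. On this step the rule predicts 50.2 kcal/mol, the calculation finds 54.3 kcal/mol, 4.1 kcal/mol away, outside the margin.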